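`COC(=O)[C:7](C)=[N+:1]=[N-:4].c1cncc(C[C:9]#[CH:5])c1`

Exam question: what barrier does the step below have at each level of theory, and how far does each value lie from the one at the level of the geometry?

The ring of the reacting atoms at the saddle point has five atoms, C7, N1, N4, C9 and C5, and the step that builds it is `COC(=O)[C:7](C)=[N+:1]=[N-:4].c1cncc(C[C:9]#[CH:5])c1>>COC(=O)[C@@:7]1(C)[N:1]=[N:4][C:9](Cc2cccnc2)=[CH:5]1`. The step drawn here, read from left to right, is a 1,3-dipolar cycloaddition of a diazo compound to an alkyne. In the drawn reactants, C7 carries the ester group and a methyl group and stands at one end of the diazo unit, with N1 in the middle and N4 at the outer end. C5 is the alkyne carbon that bears hydrogen, and C9 is the alkyne carbon that bears the methylene link to the pyridine ring. Two bonds form, C7-C5 and N4-C9. C7-N1 drops to a single bond, and C5-C9 drops from a triple to a double bond. In the drawn product, C7 keeps the ester group and the methyl group and is bonded to N1 and C5.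

The saddle point and the minima on both sides were optimised at B3LYP-D3(BJ)/def2-SVP, and each other level is a single point on those geometries. How high is the barrier at that level? What does each single point give for the barrier and for the reaction energy? How far does each barrier lie from the value at the geometry's own level?

The level is B3LYP-D3(BJ)/def2-SVP in the gas phase, the energies are given in electronic energy and a barrier is counted from the separated molecules, unless something else is named. The calculation gives the step a 10.9 kcal/mol barrier in electronic energy above the separated molecules at B3LYP-D3(BJ)/def2-SVP in the gas phase. The first single point brings a 15.2 kcal/mol barrier in electronic energy above the separated molecules at B3LYP-D3(BJ)/def2-TZVP//B3LYP-D3(BJ)/def2-SVP in the gas phase. The next one has a 14.1 kcal/mol barrier in electronic energy above the separated molecules at M06-2X/6-31G(d)//B3LYP-D3(BJ)/def2-SVP in the gas phase. Its companion with the other basis set comes out with an 18.6 kcal/mol barrier in electronic energy above the separated molecules at M06-2X/def2-TZVP//B3LYP-D3(BJ)/def2-SVP in the gas phase. The last single point carries a 10.7 kcal/mol barrier in electronic energy above the separated molecules at PBE0-D3(BJ)/def2-SVP//B3LYP-D3(BJ)/def2-SVP in the gas phase.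

Now the reaction energies, in the same order of levels. The geometry's own level yields a reaction energy of -48.5 kcal/mol in electronic energy between the separate, relaxed molecules of the two sides at B3LYP-D3(BJ)/def2-SVP in the gas phase. The first single point brings a reaction energy of -41.7 kcal/mol in electronic energy between the separate, relaxed molecules of the two sides at B3LYP-D3(BJ)/def2-TZVP//B3LYP-D3(BJ)/def2-SVP in the gas phase. Next stands a reaction energy of -53.0 kcal/mol in electronic energy between the separate, relaxed molecules of the two sides at M06-2X/6-31G(d)//B3LYP-D3(BJ)/def2-SVP in the gas phase. Its companion has a reaction energy of -44.1 kcal/mol in electronic energy between the separate, relaxed molecules of the two sides at M06-2X/def2-TZVP//B3LYP-D3(BJ)/def2-SVP in the gas phase. The last single point carries a reaction energy of -56.3 kcal/mol in electronic energy between the separate, relaxed molecules of the two sides at PBE0-D3(BJ)/def2-SVP//B3LYP-D3(BJ)/def2-SVP in the gas phase.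

What remains is the distance of each barrier from the geometry's own level, taken in that order again. To begin with, in electronic energy in the gas phase, the change from B3LYP-D3(BJ)/def2-SVP to B3LYP-D3(BJ)/def2-TZVP//B3LYP-D3(BJ)/def2-SVP raises the barrier, counted from the separated molecules, by 4.3 kcal/mol. For the next single point, in electronic energy in the gas phase, the change from B3LYP-D3(BJ)/def2-SVP to M06-2X/6-31G(d)//B3LYP-D3(BJ)/def2-SVP raises the barrier, counted from the separated molecules, by 3.2 kcal/mol. For its companion, in electronic energy in the gas phase, the change from B3LYP-D3(BJ)/def2-SVP to M06-2X/def2-TZVP//B3LYP-D3(BJ)/def2-SVP raises the barrier, counted from the separated molecules, by 7.7 kcal/mol. For the last single point, in electronic energy in the gas phase, the change from B3LYP-D3(BJ)/def2-SVP to PBE0-D3(BJ)/def2-SVP//B3LYP-D3(BJ)/def2-SVP moves the barrier, counted from the separated molecules, by 0.2 kcal/mol: the two values count as about the same.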